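The groups at the reacting atoms can be read straight off the drawing: `O=[C:4]=[CH2:3].CO[C:2](OC)=[CH2:8]>>CO[C:2]1(OC)[C:4](=O)[CH2:3][CH2:8]1`. As drawn, from left to right, this step is a [2+2] cycloaddition of a ketene with an alkene to a cyclobutanone. The ketene `[CH2:3]=[C:4]=O` is a chain of three heavy atoms: an oxygen, C4 and C3. C4 carries no hydrogen; it has a double bond to the oxygen on one side and a double bond to C3 on the other. C3 is a bare methylene end, with two hydrogens and no other group. The alkene `[CH2:8]=[C:2](OC)OC` has two different ends. C2 carries two methoxy groups, each joined through its oxygen, and no hydrogen. C8 is a methylene end with two hydrogens. All the substituents of the alkene therefore stand on one carbon, and only hydrogen stands on the other. Four carbons take part, two from each molecule. Two bonds form. C4-C2 joins the ketene carbon that holds the oxygen to the alkene carbon that holds the two methoxy groups. C3-C8 joins the two methylene ends. Two drawn double bonds change as well: C3-C4 drops to a single bond, and C2-C8 drops to a single bond. The double bond between C4 and its oxygen stays as drawn, and the methoxy groups and the hydrogens stay on the carbons that held them. The product `CO[C:2]1(OC)[CH2:8][CH2:3][C:4]1=O` has a new four-membered carbon ring, in which C2 holds both methoxy groups, C4 is a ring ketone carbon, and C3 and C8 are ring methylene groups. Electronic energies in the gas phase, barriers from the separated molecules; both levels on geometries from B3LYP-D3(BJ)/def2-SVP. From B3LYP/def2-SVP to B3LYP-D3(BJ)/def2-SVP this step's barrier goes from 38.9 kcal/mol to 32.7 kcal/mol: by -6.2 kcal/mol. The class's own record, 87 steps computed alike: a median move of -6.1 kcal/mol, eight of ten from -7.0 kcal/mol to -5.3 kcal/mol: this step lies inside that span. Add the class's median to a barrier at B3LYP/def2-SVP: in eight of ten or more of these steps the sum lay within 0.9 kcal/mol of the barrier at B3LYP-D3(BJ)/def2-SVP; on a next step of the class allow for as much. For this step the sum is 32.8 kcal/mol and the barrier at B3LYP-D3(BJ)/def2-SVP 32.7 kcal/mol: 0.1 kcal/mol apart, within the allowance; with nothing added the two barriers lie 6.2 kcal/mol apart; this step is itself among the 87 steps counted.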